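What do the drawn structures alone tell us? In `Fc1ccc([C:5]#[N+:8][O-:6])cc1` the carbon C5 carries a para-fluorophenyl ring and is joined to N8, which bears the formal positive charge; the terminal O6 bears the negative one. In `C[C:1]#[C:3]Br` the triple bond runs between C1, which carries a methyl group, and C3, which carries bromine. The product `C[c:1]1[c:5](-c2ccc(F)cc2)[n:8][o:6][c:3]1Br` is a ring of five atoms. To get there, C5-C1 forms and O6-C3 forms, and the reacting atoms make a ring of five atoms at the transition state. The aryl group ends up beside the methyl group, and bromine ends up beside the ring oxygen.

How high would one place the saddle point without a computer? The forecaster reasoned that both new bonds close in a single transition state. It reasoned that both partners are linear and, mistakenly, that they should need little bending on the way; linear partners in fact have to bend considerably to close such a ring. The forecaster thought that the aryl group would spread charge at the saddle point and so ease the climb. It also reasoned that an alkyne should resist bending more than an alkene would. For the reaction energy the forecaster argued that the product should lie well below the reactants, since two sigma bonds would replace two pi bonds and the new ring would bring extra stabilisation.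

Before any figure can be weighed, its convention has to be known: energies are given in electronic energy at ωB97M-V/def2-TZVP//B3LYP-D3(BJ)/def2-SVP in the gas phase, unless something else is named, and a barrier is counted from the separated molecules. For this saddle point the calculation finds a barrier in electronic energy above the separated molecules at ωB97M-V/def2-TZVP//B3LYP-D3(BJ)/def2-SVP in the gas phase that comes to 17.6 kcal/mol. On the height of the climb, the blind forecast of 14.0 kcal/mol for the barrier in electronic energy above the separated molecules at ωB97M-V/def2-TZVP//B3LYP-D3(BJ)/def2-SVP in the gas phase came out 3.6 kcal/mol too low. The product side comes with a reaction energy in electronic energy between the separate, relaxed molecules of the two sides at ωB97M-V/def2-TZVP//B3LYP-D3(BJ)/def2-SVP in the gas phase that comes to -85.1 kcal/mol. The blind forecast of -62.0 kcal/mol for the reaction energy in electronic energy between the separate, relaxed molecules of the two sides at ωB97M-V/def2-TZVP//B3LYP-D3(BJ)/def2-SVP in the gas phase came out 23.1 kcal/mol too high.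

Is that the only figure that can be called the barrier? The vibrations have to be asked next: going from electronic energy to electronic energy with zero-point energy at B3LYP-D3(BJ)/def2-SVP in the gas phase moves the barrier, counted from the separated molecules, by 0.5 kcal/mol, which counts as about the same. With thermal terms, going from electronic energy to enthalpy at B3LYP-D3(BJ)/def2-SVP in the gas phase moves the barrier, counted from the separated molecules, by 0.3 kcal/mol, which counts as about the same. The free energy of activation is the difference in free energy between the transition state and the chosen starting point, and it is the quantity that enters a rate expression. In the harmonic treatment, going from electronic energy to free energy (harmonic, 1 atm) at B3LYP-D3(BJ)/def2-SVP in the gas phase raises the barrier, counted from the separated molecules, by 11.1 kcal/mol. What do the softest vibrations do to the count? With them handled separately, going from electronic energy to free energy (low modes after Grimme, 1 atm) at B3LYP-D3(BJ)/def2-SVP in the gas phase raises the barrier, counted from the separated molecules, by 12.3 kcal/mol. The remaining choice is the standard state, and the same saddle point then has a barrier in free energy (low modes after Grimme, 1 M) above the separated molecules at ωB97M-V/def2-TZVP//B3LYP-D3(BJ)/def2-SVP in the gas phase that comes to 28.0 kcal/mol.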